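I start with what is drawn. The reactant is `C=[C:3]([CH:7]=O)/[C:2](C)=[N:5]/N`. C3 carries a terminal methylene group through a double bond, the formyl carbon C7, and C2. C2 carries a methyl group and is doubly bonded to N5. N5 carries an amino group.

Now the product, `C=[C:3]=[C:2](C)[N:5](N)[CH:7]=O`. The formyl group has left C3 and sits on N5. So C7-N5 forms and C3-C7 breaks. C2-C3 rises to a double bond. C2-N5 drops to a single bond. C3 now holds two double bonds, one to the methylene carbon and one to C2. The formyl group keeps its oxygen and its hydrogen throughout.

I trace the reacting atoms: C7, C3, C2, N5. At the saddle point they form a ring of four atoms. The saddle point and the minima on both sides were optimised at B3LYP-D3(BJ)/def2-SVP. Every other level is a single point on those structures.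

What is open? How high is the barrier of this formyl shift? How far does the number differ when I change the level?

I need a convention before any energy: unless something else is named, an energy here is an electronic energy at B3LYP-D3(BJ)/def2-SVP in the gas phase, and a barrier is counted from the minimum at the reactant end of the path.

Shifts come before barriers. I begin with the dispersion term alone, and the calculation finds that at B3LYP-D3(BJ)/def2-SVP, in electronic energy, the D3(BJ) dispersion term moves the barrier, counted from the minimum at the reactant end of the path, by 0.2 kcal/mol, which counts as about the same.

Next level. Set against B3LYP-D3(BJ)/def2-SVP, M06-2X/def2-TZVP//B3LYP-D3(BJ)/def2-SVP raises the barrier, counted from the minimum at the reactant end of the path, by 2.7 kcal/mol, both in electronic energy in the gas phase.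

Then the remaining one. Set against B3LYP-D3(BJ)/def2-SVP, ωB97M-V/def2-TZVP//B3LYP-D3(BJ)/def2-SVP raises the barrier, counted from the minimum at the reactant end of the path, by 1.6 kcal/mol, both in electronic energy in the gas phase.

Now the barriers themselves, in the same order of levels. For the formyl transfer from C3 to N5, keeping the structures of the saddle point and of the minima on both sides as B3LYP-D3(BJ)/def2-SVP gave them, the barrier in electronic energy above the minimum at the reactant end of the path in the gas phase is 55.7 kcal/mol at B3LYP-D3(BJ)/def2-SVP, 55.5 kcal/mol at B3LYP/def2-SVP, 58.4 kcal/mol at M06-2X/def2-TZVP and 57.2 kcal/mol at ωB97M-V/def2-TZVP.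

What about the two ends of the path? I take the reaction energies level by level. The geometry's own level yields a reaction energy in electronic energy between the minima at the two ends of the path at B3LYP-D3(BJ)/def2-SVP in the gas phase that comes to 7.9 kcal/mol. With the dispersion term left out I have a reaction energy in electronic energy between the minima at the two ends of the path at B3LYP/def2-SVP//B3LYP-D3(BJ)/def2-SVP in the gas phase that comes to 7.4 kcal/mol. Next stands a reaction energy in electronic energy between the minima at the two ends of the path at M06-2X/def2-TZVP//B3LYP-D3(BJ)/def2-SVP in the gas phase that comes to 6.4 kcal/mol. To close the series there is a reaction energy in electronic energy between the minima at the two ends of the path at ωB97M-V/def2-TZVP//B3LYP-D3(BJ)/def2-SVP in the gas phase that comes to 7.5 kcal/mol.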